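`COC(=O)c1cccc(-[n:8]2[n:2][n:3][c:5](C)[n:6]2)c1`

A: The bonds to follow are C5-N3 and N8-N2 in `COC(=O)c1cccc(-[n:8]2[n:2][n:3][c:5](C)[n:6]2)c1>>COC(=O)c1cccc([N-:8][N+:6]#[C:5]C)c1.[N:2]#[N:3]`; both break, and the drawing has no bond that forms. N8 bears the aryl ring with its ester group, and C5 bears the methyl group. N2 and N3 leave as `N#N`; N8 carries a negative formal charge in `C[C:5]#[N+:6][N-:8]c1cccc(C(=O)OC)c1` and N6 a positive one.

A: As drawn, from left to right, this step is a loss of dinitrogen from a 2,5-disubstituted tetrazole to a nitrile imine.

B: What is open, then? How high is the climb, which number deserves the name barrier, and does that number move with the kind of energy, the method or the medium?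

A: Start from the bare electronic energy. Energies are given in electronic energy at ωB97M-V/def2-TZVP//B3LYP-D3(BJ)/def2-SVP in the gas phase, unless something else is named, and a barrier is counted from the minimum at the reactant end of the path. The calculation gives a 45.8 kcal/mol barrier in electronic energy above the minimum at the reactant end of the path at ωB97M-V/def2-TZVP//B3LYP-D3(BJ)/def2-SVP in the gas phase.

B: What happens once vibrations enter?

A: Zero-point energy is the vibrational energy that a molecule keeps even in its lowest vibrational state. With that term, the step has a 42.2 kcal/mol barrier in electronic energy with zero-point energy above the minimum at the reactant end of the path at ωB97M-V/def2-TZVP//B3LYP-D3(BJ)/def2-SVP in the gas phase.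

B: And the enthalpy?

A: For enthalpy, the step has a 42.9 kcal/mol barrier in enthalpy above the minimum at the reactant end of the path at ωB97M-V/def2-TZVP//B3LYP-D3(BJ)/def2-SVP in the gas phase.

B: Now the free energy, please.

A: The harmonic treatment gives a 41.6 kcal/mol barrier in free energy (harmonic, 1 atm) above the minimum at the reactant end of the path at ωB97M-V/def2-TZVP//B3LYP-D3(BJ)/def2-SVP in the gas phase. With the low modes handled differently, the step shows a 41.6 kcal/mol barrier in free energy (low modes after Grimme, 1 atm) above the minimum at the reactant end of the path at ωB97M-V/def2-TZVP//B3LYP-D3(BJ)/def2-SVP in the gas phase.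

B: What does the standard state do to each of those?

A: The harmonic treatment then gives a 41.6 kcal/mol barrier in free energy (harmonic, 1 M) above the minimum at the reactant end of the path at ωB97M-V/def2-TZVP//B3LYP-D3(BJ)/def2-SVP in the gas phase. The treatment of the low modes gives a 41.6 kcal/mol barrier in free energy (low modes after Grimme, 1 M) above the minimum at the reactant end of the path at ωB97M-V/def2-TZVP//B3LYP-D3(BJ)/def2-SVP in the gas phase.

B: Keep the geometries and change the method. What then?

A: For the same saddle point, the barrier in electronic energy above the minimum at the reactant end of the path in the gas phase, always with the saddle point and the minima on both sides as optimised at B3LYP-D3(BJ)/def2-SVP, comes to 38.3 kcal/mol at B3LYP-D3(BJ)/def2-SVP, 44.4 kcal/mol at PBE0-D3(BJ)/def2-TZVP, 48.9 kcal/mol at ωB97X-D/def2-SVP, 45.8 kcal/mol at ωB97X-D/def2-TZVP and 45.8 kcal/mol at ωB97M-V/def2-TZVP.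

B: Can you take the shifts one at a time?

A: Going from B3LYP-D3(BJ)/def2-SVP to PBE0-D3(BJ)/def2-TZVP//B3LYP-D3(BJ)/def2-SVP, in electronic energy in the gas phase, raises the barrier, counted from the minimum at the reactant end of the path, by 6.1 kcal/mol. Next, going from B3LYP-D3(BJ)/def2-SVP to ωB97X-D/def2-SVP//B3LYP-D3(BJ)/def2-SVP, in electronic energy in the gas phase, raises the barrier, counted from the minimum at the reactant end of the path, by 10.6 kcal/mol. Finally, going from B3LYP-D3(BJ)/def2-SVP to ωB97X-D/def2-TZVP//B3LYP-D3(BJ)/def2-SVP, in electronic energy in the gas phase, raises the barrier, counted from the minimum at the reactant end of the path, by 7.5 kcal/mol.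

B: What about a continuum around the molecule?

A: Take the polar medium with its two models. Going from the gas phase to a conductor-like polarizable continuum model of acetonitrile at B3LYP-D3(BJ)/def2-SVP, in electronic energy, moves the barrier, counted from the minimum at the reactant end of the path, by 1.0 kcal/mol, which counts as about the same. Likewise, going from the gas phase to the SMD (solvation model based on density) continuum model of acetonitrile at B3LYP-D3(BJ)/def2-SVP, in electronic energy, raises the barrier, counted from the minimum at the reactant end of the path, by 1.8 kcal/mol. Then comes the nonpolar medium. Going from the gas phase to a conductor-like polarizable continuum model of toluene at B3LYP-D3(BJ)/def2-SVP, in electronic energy, moves the barrier, counted from the minimum at the reactant end of the path, by 0.6 kcal/mol, which counts as about the same. Likewise, going from the gas phase to the SMD (solvation model based on density) continuum model of toluene at B3LYP-D3(BJ)/def2-SVP, in electronic energy, raises the barrier, counted from the minimum at the reactant end of the path, by 1.3 kcal/mol.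

B: Where does the step lead?

A: The step has a reaction energy of 18.6 kcal/mol in electronic energy between the minima at the two ends of the path at ωB97M-V/def2-TZVP//B3LYP-D3(BJ)/def2-SVP in the gas phase. It also has a reaction energy of 17.0 kcal/mol in electronic energy between the minima at the two ends of the path at B3LYP-D3(BJ)/def2-SVP in the gas phase.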